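`CSc1ccc([N:4]=[N+:9]=[N-:2])cc1.C[C:7]#[C:1]Br`

Look at the two bonds that have to be made, N4-C7 and N2-C1, in this reaction: `CSc1ccc([N:4]=[N+:9]=[N-:2])cc1.C[C:7]#[C:1]Br>>CSc1ccc(-[n:4]2[n:9][n:2][c:1](Br)[c:7]2C)cc1`. No bond is drawn as breaking outright, so keep your eye on those two new connections.

The step drawn here, read from left to right, is a 1,3-dipolar cycloaddition of an azide to an alkyne.

Take the partners one at a time. One partner is `CSc1ccc([N:4]=[N+:9]=[N-:2])cc1`. Its azide chain runs N4, N9, N2, with double bonds drawn along it, a formal positive charge on N9 and a formal negative charge on N2. N4 is the nitrogen that carries the benzene ring, and on the opposite side of that ring, para to N4, sits a methylthio group, which stays untouched in the drawing. The other partner is `C[C:7]#[C:1]Br`. Here C7 carries the methyl group, C1 carries the bromine, and the two carbons are joined by a triple bond.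

Now read across the arrow. N9 still stands between N4 and N2. C7, with its methyl group, ends up bonded to N4, the nitrogen with the benzene ring on it, and C1, with its bromine, ends up bonded to N2. Trace the loop yourself: from N4 through N9 to N2, on to C1, over to C7 and back to N4. The product has a five-membered ring of three nitrogens and two carbons.

Two conventions come with every number from here on. Throughout, barriers are counted from the complex of the two partners; unless something else is named they are given in electronic energy, in the gas phase, at B3LYP-D3(BJ)/def2-SVP. Likewise, the charges are IAO charges and the bond orders are of Wiberg's kind, in the IAO basis.

So let us walk the path. Where does the transition state lie? The transition state lies at 27% of the stretch of the path in which the bonds change. At that saddle point, compare the pair N4 and C7 with the pair N2 and C1. 27% into the stretch of the path in which the bonds change, the electronic energy at B3LYP-D3(BJ)/def2-SVP in the gas phase stands at 22.6 kcal/mol above the complex of the two partners; N4-C7 is 2.28 Å long (bond order 0.23), N2-C1 is 2.15 Å long (0.30).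

How high is the barrier? The calculation gives a 22.6 kcal/mol barrier in electronic energy above the complex of the two partners at B3LYP-D3(BJ)/def2-SVP in the gas phase. Beside it stands a 26.5 kcal/mol barrier in electronic energy above the complex of the two partners at ωB97M-V/def2-TZVP//B3LYP-D3(BJ)/def2-SVP in the gas phase.

How far have N4-C7 and N2-C1 come at the transition state? The two forming bonds have made 21% of their change in bond order at the transition state, on average: by that measure (under 40% early, over 60% late) it is early; where it lies on the way, in per cent of the stretch, is another measure.

Along the path the bonds change in one stage.

Now move on along the path and look at N4-C7 and N2-C1 once more. 98% into the stretch of the path in which the bonds change, the electronic energy at B3LYP-D3(BJ)/def2-SVP in the gas phase stands at 44.7 kcal/mol below the complex of the two partners; N4-C7 is 1.48 Å long (bond order 1.13), N2-C1 is 1.38 Å long (1.28).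

The point at 98% of that stretch is not the path's end: its energy stands 21.6 kcal/mol above the minimum at the product end of the path. For the step as a whole, the calculation finds a -66.3 kcal/mol reaction energy in electronic energy between the minima at the two ends of the path at B3LYP-D3(BJ)/def2-SVP in the gas phase.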